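`O=[C:2]([CH:7]=[N+:5]=[N-:4])[CH2:8]c1ccoc1`

Start with what hangs on what. C7 carries one hydrogen and the diazo group, N5 and N4. C7 sits next to the carbonyl carbon C2. C2 also carries the methylene carbon C8, and C8 is bonded to a furan ring. The reaction as drawn is `O=[C:2]([CH:7]=[N+:5]=[N-:4])[CH2:8]c1ccoc1>>[N:4]#[N:5].O=[C:2]=[CH:7][CH2:8]c1ccoc1`. Reading across the arrow, the C8-C2 bond breaks, the new C8-C7 bond forms and the C7-N5 bond breaks to set dinitrogen free. C2-C7 rises to a double bond, and C2 ends up as the central carbon of a ketene. The step drawn here, read from left to right, is a Wolff rearrangement.

What should this cost? The forecaster reasoned that the diazo group was stabilized by the neighbouring carbonyl. It expected pulling dinitrogen off to cost energy for that reason. The forecaster expected the main cost to lie in stretching the carbon-nitrogen bond. The forecaster thought the furan ring one atom away from C8 could help the migration a little. For the overall energy, the forecaster reasoned that releasing dinitrogen with its triple bond would be a strong driving force. It reasoned that the lost diazo conjugation and the less stabilized ketene would offset part of that. The forecaster expected a clearly downhill step overall.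

Now for the calculation. The level is ωB97M-V/def2-TZVP//B3LYP-D3(BJ)/def2-SVP in the gas phase and the energies are given in electronic energy, unless something else is named; a barrier is counted from the reactant at its lowest located minimum. For this saddle point the calculation gives a barrier of 36.0 kcal/mol in electronic energy above the reactant at its lowest located minimum at ωB97M-V/def2-TZVP//B3LYP-D3(BJ)/def2-SVP in the gas phase. The blind forecast of 30.0 kcal/mol for the barrier in electronic energy above the reactant at its lowest located minimum at ωB97M-V/def2-TZVP//B3LYP-D3(BJ)/def2-SVP in the gas phase lies 6.0 kcal/mol under the calculated value.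

That figure depends on the method used to score the structures. With the saddle point and the minima on both sides kept as optimised at B3LYP-D3(BJ)/def2-SVP, the barrier in electronic energy above the reactant at its lowest located minimum in the gas phase comes to 43.9 kcal/mol at B3LYP-D3(BJ)/def2-SVP, 41.1 kcal/mol at B3LYP-D3(BJ)/6-31G(d), 49.1 kcal/mol at PBE0-D3(BJ)/def2-SVP and 36.0 kcal/mol at ωB97M-V/def2-TZVP. Two comparisons start from the method that produced the geometries. Set against B3LYP-D3(BJ)/def2-SVP, B3LYP-D3(BJ)/6-31G(d)//B3LYP-D3(BJ)/def2-SVP lowers the barrier, counted from the reactant at its lowest located minimum, by 2.8 kcal/mol, both in electronic energy in the gas phase. On the same footing, set against B3LYP-D3(BJ)/def2-SVP, PBE0-D3(BJ)/def2-SVP//B3LYP-D3(BJ)/def2-SVP raises the barrier, counted from the reactant at its lowest located minimum, by 5.2 kcal/mol, both in electronic energy in the gas phase.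

Last comes where the step leads, to the ketene and free dinitrogen. The path ends with a -34.3 kcal/mol reaction energy in electronic energy between the minima at the two ends of the path at ωB97M-V/def2-TZVP//B3LYP-D3(BJ)/def2-SVP in the gas phase. The geometry method shows a -23.4 kcal/mol reaction energy in electronic energy between the minima at the two ends of the path at B3LYP-D3(BJ)/def2-SVP in the gas phase. The calculation also has a -32.1 kcal/mol reaction energy in electronic energy between the separate, relaxed molecules of the two sides at ωB97M-V/def2-TZVP//B3LYP-D3(BJ)/def2-SVP in the gas phase. The blind forecast of -22.0 kcal/mol for the reaction energy in electronic energy between the separate, relaxed molecules of the two sides at ωB97M-V/def2-TZVP//B3LYP-D3(BJ)/def2-SVP in the gas phase lies 10.1 kcal/mol over the calculated value.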